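`Br[c:5]1nc[cH:2][n:1][n:4]1.CCC(=O)C(C)(C)[C:8]#[CH:9]`

Make C5-C9 and C2-C8, break C5-N4 and N1-C2, all in `Br[c:5]1nc[cH:2][n:1][n:4]1.CCC(=O)C(C)(C)[C:8]#[CH:9]>>CCC(=O)C(C)(C)[c:8]1[cH:2]cn[c:5](Br)[cH:9]1.[N:1]#[N:4]`. The step drawn here, read from left to right, is a Diels-Alder reaction of a triazine or pyridazine with an alkyne in which dinitrogen leaves in the same kinetic step. From the saddle point the path followed at this level leads down to the aromatic ring and dinitrogen and passes the bicyclic adduct's geometry without stopping at a minimum.

The triazine ring holds six atoms. Walking round it from C5 gives a nitrogen with no label, a carbon with no label, C2, N1 and N4, and N4 is bonded back to C5. N1 and N4 are neighbours. C5 and C2 stand opposite each other in the ring, and each has one of those two nitrogens beside it. C5 carries bromine and C2 carries hydrogen. The alkyne is a terminal one: C9 carries hydrogen, and C8 carries a quaternary carbon. That quaternary carbon bears two methyl groups and a ketone carbonyl, and the other side of the carbonyl is an ethyl group. C8-C9 is drawn as a triple bond. The alkyne end with hydrogen joins the ring carbon with bromine, and the alkyne carbon with the quaternary group joins the ring carbon with hydrogen. New in the organic product is a six-membered ring of five carbons and one nitrogen, holding C5, C9, C8 and C2 in that order. In it C5 bears bromine, C9 and C2 each bear hydrogen, and C8 bears the quaternary carbon. N1 and N4 form the second product, dinitrogen, with N4-N1 as its triple bond.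

Harmonic frequencies, geometries and energies all come from B3LYP-D3(BJ)/def2-SVP; ideal gases, 1 atm each, 298.15 K; both barriers are heights above the separated molecules; throughout this class two molecules meet at the saddle point. A free energy of activation holds more than the electronic barrier: the changes in zero-point energy and thermal enthalpy, and the entropy change times minus the temperature. +15.0 kcal/mol: that is the correction of this step, whose barrier is 17.3 kcal/mol in electronic energy and 32.3 kcal/mol in free energy. The entropy term alone comes to +14.8 kcal/mol: at the saddle point two molecules move as one unit, and free motion has turned into vibration. Counted over 296 of the class's steps, the correction has a median of +14.1 kcal/mol; the middle four fifths reach from +12.9 kcal/mol to +15.4 kcal/mol; the step told here lies inside that range. To estimate a further step of this class, add 14.1 kcal/mol to its electronic barrier and expect to be within 1.3 kcal/mol, as for at least four in five counted steps. Here: 31.4 kcal/mol by the sum, 32.3 kcal/mol by the calculation: 0.9 kcal/mol apart, inside the margin.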